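Question: for the cycloaddition `CC(=O)O/[CH:1]=[CH:6]/[CH:2]=[CH2:4].N#C/[CH:9]=[CH:5]\C#N>>CC(=O)O[C@H:1]1[CH:6]=[CH:2][CH2:4][C@@H:9](C#N)[C@H:5]1C#N`, how does the computed barrier differ among five levels of theory applied to one set of optimised geometries?

Answer. The bonds change within a ring of six reacting atoms at the saddle point: C1, C6, C2 and C4 of the diene `[CH2:4]=[CH:2]/[CH:6]=[CH:1]/OC(C)=O`, and C9 and C5 of the alkene `N#C/[CH:9]=[CH:5]\C#N`. Two bonds form, C4-C9 and C1-C5. Within the diene, C4-C2 drops to a single bond and C6-C1 drops to a single bond, while C2-C6 rises to a double bond. In the alkene, C9-C5 drops to a single bond. C1 carries the acetoxy group; C9 and C5 each carry a cyano group. The product `CC(=O)O[C@H]1C=CC[C@@H](C#N)[C@H]1C#N` is a cyclohexene with these three groups on neighbouring ring carbons. The saddle point located for this step is the endo one.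

The saddle point and the minima on both sides were optimised at B3LYP-D3(BJ)/def2-SVP in the gas phase. Every other level enters as a single point on those geometries. A convention for the energies is needed at this stage: barriers are counted from the separated molecules; unless something else is named they are given in electronic energy, in the gas phase, at B3LYP-D3(BJ)/def2-SVP.

What remains open is this. What does each of the other four levels do to the barrier, in which direction and by how much? How high is the barrier at each of them? And what does each level give for the reaction energy?

The shifts are taken in the order of the level names, starting with the change of basis set under the geometry's own functional: set against B3LYP-D3(BJ)/def2-SVP, B3LYP-D3(BJ)/def2-TZVP//B3LYP-D3(BJ)/def2-SVP raises the barrier, counted from the separated molecules, by 3.9 kcal/mol, both in electronic energy in the gas phase. Next in the list, set against B3LYP-D3(BJ)/def2-SVP, M06-2X/6-311+G(d,p)//B3LYP-D3(BJ)/def2-SVP raises the barrier, counted from the separated molecules, by 3.0 kcal/mol, both in electronic energy in the gas phase. For the third, set against B3LYP-D3(BJ)/def2-SVP, PBE0-D3(BJ)/def2-SVP//B3LYP-D3(BJ)/def2-SVP lowers the barrier, counted from the separated molecules, by 2.0 kcal/mol, both in electronic energy in the gas phase. For the fourth, set against B3LYP-D3(BJ)/def2-SVP, PBE0-D3(BJ)/def2-TZVP//B3LYP-D3(BJ)/def2-SVP moves the barrier, counted from the separated molecules, by 0.9 kcal/mol, which counts as about the same, both in electronic energy in the gas phase.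

The reaction energies are given in the same order. The geometry's own level yields a -43.4 kcal/mol reaction energy in electronic energy between the separate, relaxed molecules of the two sides at B3LYP-D3(BJ)/def2-SVP in the gas phase. The single point that comes next returns a -36.9 kcal/mol reaction energy in electronic energy between the separate, relaxed molecules of the two sides at B3LYP-D3(BJ)/def2-TZVP//B3LYP-D3(BJ)/def2-SVP in the gas phase. After it stands a -48.3 kcal/mol reaction energy in electronic energy between the separate, relaxed molecules of the two sides at M06-2X/6-311+G(d,p)//B3LYP-D3(BJ)/def2-SVP in the gas phase. The two remaining single points have a -53.4 kcal/mol reaction energy in electronic energy between the separate, relaxed molecules of the two sides at PBE0-D3(BJ)/def2-SVP//B3LYP-D3(BJ)/def2-SVP in the gas phase and a -48.1 kcal/mol reaction energy in electronic energy between the separate, relaxed molecules of the two sides at PBE0-D3(BJ)/def2-TZVP//B3LYP-D3(BJ)/def2-SVP in the gas phase.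

That leaves the barriers themselves, level by level in the same order: on the geometries optimised at B3LYP-D3(BJ)/def2-SVP, the saddle point's and those of the minima on both sides, the barrier in electronic energy above the separated molecules in the gas phase comes to 7.3 kcal/mol at B3LYP-D3(BJ)/def2-SVP, 11.2 kcal/mol at B3LYP-D3(BJ)/def2-TZVP, 10.4 kcal/mol at M06-2X/6-311+G(d,p), 5.3 kcal/mol at PBE0-D3(BJ)/def2-SVP and 8.2 kcal/mol at PBE0-D3(BJ)/def2-TZVP.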